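`C[C@@H:4]1O[CH:6]=[C:9](O)[C:3]1=O`

Four atoms carry the whole step: C4, C6, C9 and C3, and at the saddle point they form the ring in which the bonds change. Note to self on how to read it from the drawing. The reactant `C[C@@H:4]1O[CH:6]=[C:9](O)[C:3]1=O` is a five-membered ring: the ring oxygen joins C4 and C6, C6 is double-bonded to C9, C9 bears the hydroxyl group, C3 is the ketone carbon, and C3 is joined to C4, which also bears the methyl group. The product `C[C@@H:4]1O[C@@H:6]1[C:9](O)=[C:3]=O` keeps the ring oxygen between C4 and C6, yet now these three atoms make a three-membered ring.

What has to happen: C4-C3 breaks, and C4-C6 forms. C9-C6 drops to a single bond, and C3-C9 rises to a double bond, so C3 ends with two double bonds, one to C9 and one to its oxygen. In effect C4 lets go of C3 and attaches to C6.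

Open questions for these notes. How high is the barrier of this step? How much does that number move when the same structures are re-evaluated at the other two levels? And what does the reaction energy come to at each level?

Convention before any energy: the level is B3LYP-D3(BJ)/def2-SVP in the gas phase and the energies are given in electronic energy, unless something else is named; a barrier is counted from the minimum at the reactant end of the path. The saddle point and the minima on both sides were optimised there; the other two levels are single points on those structures.

Shifts come before the values. For the M06-2X level, going from B3LYP-D3(BJ)/def2-SVP to M06-2X/def2-TZVP//B3LYP-D3(BJ)/def2-SVP, in electronic energy in the gas phase, moves the barrier, counted from the minimum at the reactant end of the path, by 0.4 kcal/mol, which counts as about the same. For the ωB97M-V level, going from B3LYP-D3(BJ)/def2-SVP to ωB97M-V/def2-TZVP//B3LYP-D3(BJ)/def2-SVP, in electronic energy in the gas phase, moves the barrier, counted from the minimum at the reactant end of the path, by 0.5 kcal/mol, which counts as about the same.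

Now the barriers themselves, same order of levels: the barrier in electronic energy above the minimum at the reactant end of the path in the gas phase, always with the saddle point and the minima on both sides as optimised at B3LYP-D3(BJ)/def2-SVP, comes to 80.7 kcal/mol at B3LYP-D3(BJ)/def2-SVP, 80.3 kcal/mol at M06-2X/def2-TZVP and 81.2 kcal/mol at ωB97M-V/def2-TZVP.

Reaction energies, kept apart from the barriers. The geometry's own level yields a reaction energy in electronic energy between the minima at the two ends of the path at B3LYP-D3(BJ)/def2-SVP in the gas phase that comes to 41.3 kcal/mol. Next in the order stands a reaction energy in electronic energy between the minima at the two ends of the path at M06-2X/def2-TZVP//B3LYP-D3(BJ)/def2-SVP in the gas phase that comes to 35.7 kcal/mol. The third level returns a reaction energy in electronic energy between the minima at the two ends of the path at ωB97M-V/def2-TZVP//B3LYP-D3(BJ)/def2-SVP in the gas phase that comes to 37.6 kcal/mol.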